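The bonds that have to be made and broken carry their atom labels in `N[CH:6]([CH:2]=O)[CH:3]=O>>N[CH:6]=[C:2]=O.O=[CH2:3]`. A carbon-hydrogen bond forms, a carbon-carbon bond breaks, a carbon-hydrogen bond breaks and a carbon-carbon single bond becomes a double bond: this step and the other members of its class, steps that start from one molecule, taken from two public data sets and computed anew, share this pattern of bonds. For the class it counts which bonds change and which of them share an atom, nothing else in the molecule; no member has more than 10 non-hydrogen atoms. The reactant `N[CH:6]([CH:2]=O)[CH:3]=O` is a chain of three carbons whose middle carbon, C6, bears an amino group, one hydrogen and two formyl groups. The formyl carbons are C2 and C3, and each of them carries one hydrogen and a double bond to oxygen. The hydrogen on C2 is H2, the atom that changes partner in this step. C2-H2 breaks and C3-H2 forms: H2 leaves one formyl carbon for the other. C6-C3 breaks, which cuts the chain between the middle carbon and the formyl carbon that receives H2. C6-C2 rises to a double bond. At the saddle point the reacting atoms C2, C6, C3 and H2 form a ring of four atoms. One product is the ketene `N[CH:6]=[C:2]=O`, where C2 now has double bonds to C6 and to oxygen and bears no hydrogen, while C6 bears the amino group and one hydrogen. The other product is formaldehyde, `[CH2:3]=O`, where C3 now bears two hydrogens, the former H2 among them, and its oxygen. B3LYP-D3(BJ)/def2-SVP, gas phase, for energies, geometries and harmonic frequencies alike; in this class one molecule passes through the saddle point, and both barriers count from the minimum at the reactant end of the path. A barrier with zero-point energy is the electronic barrier plus the change in the energy that vibrations retain at absolute zero. -3.7 kcal/mol: that is the correction of this step, whose barrier is 57.9 kcal/mol in electronic energy and 54.2 kcal/mol with zero-point energy. Over 270 counted steps of the class: a median correction of -3.7 kcal/mol, -5.7 kcal/mol to -2.9 kcal/mol for four in five; this step's correction lies inside that range. With only the electronic barrier of a further step in hand: take off 3.7 kcal/mol, keep 2.0 kcal/mol as margin; at least four of five counted steps lay inside. Checked on this step itself: 54.2 kcal/mol from the rule, 54.2 kcal/mol from the calculation, a distance of 0.0 kcal/mol, inside the margin. B3LYP-D3(BJ)/def2-SVP puts this step's electronic barrier too low: on the same geometries ωB97M-V/def2-TZVP gives 66.8 kcal/mol.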